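The question is what barrier, what lengths of the breaking bonds and what kind of transition state belong to the step `CN(C)C(=O)[C@H]1C[C@@H:2]2[CH:6]=[CH:9][C@H:8]1[N:4]=[N:1]2>>CN(C)C(=O)[C@H]1C[CH:2]=[CH:6][CH:9]=[CH:8]1.[N:1]#[N:4]`.

The forecaster could see the structures, the bonds that would change, the level, the medium and what was asked, but it could see no number of the calculation. The reactant `CN(C)C(=O)[C@H]1C[C@@H:2]2[CH:6]=[CH:9][C@H:8]1[N:4]=[N:1]2` is a bicycle: a ring of six carbons in which C2 and C8 are bridged by the two nitrogens N1 and N4, joined by a double bond. Two carbon bridges also run between C2 and C8. One is the double bond C9-C6; the other is a methylene on C2 and the saturated carbon bearing the dimethylamide group, which is bonded to C8. As drawn, C2-N1 and N4-C8 break, N1-N4 rises to a triple bond, C2-C6 and C8-C9 rise to double bonds, and C9-C6 drops to a single bond. What remains is `CN(C)C(=O)[C@@H]1C=CC=CC1`, a six-membered carbon ring with two conjugated double bonds, and the nitrogens leave as `N#N`. The step drawn here, read from left to right, is a retro-Diels-Alder loss of dinitrogen from the bicyclic adduct of an azine and an alkene.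

The forecaster reasoned that C2-N1 and N4-C8 would stretch and break in concert. It reasoned that the driving force would be very large because the nitrogen-nitrogen double bond would become a triple bond and the new diene would gain conjugation. Such a strongly exothermic fragmentation should have an early transition state. The forecaster expected both carbon-nitrogen bonds to be clearly stretched at that point yet short of complete separation. The forecaster judged that the dimethylamide group would matter little, and it assumed that the two breaking bonds would be nearly equivalent. The forecaster expected N4-C8 to be slightly the longer because the neighbouring amide-bearing carbon would make the C8 end more willing to let go. The forecaster reasoned that the step would still need a thermal push.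

Take the breaking bonds to begin with. The path starts from C2-N1 measuring 1.52 Å at the reactant end of the path and N4-C8 measuring 1.52 Å. The optimised structure of the saddle point has C2-N1 measuring 1.81 Å at the transition state. The forecast of 2.08 Å for C2-N1 turned out 0.27 Å too long. Its counterpart at the other bridgehead comes to N4-C8 measuring 1.83 Å. The forecast of 2.12 Å for N4-C8 turned out 0.29 Å too long.

The next question is the height of the climb to that structure. Unless something else is named, an energy here is an electronic energy at ωB97X-D/def2-TZVP on geometries from B3LYP-D3(BJ)/def2-SVP in the gas phase and a barrier is counted from the minimum at the reactant end of the path. The barrier in electronic energy above the minimum at the reactant end of the path in the gas phase, always with the saddle point and the minima on both sides as optimised at B3LYP-D3(BJ)/def2-SVP, comes to 6.4 kcal/mol at B3LYP-D3(BJ)/def2-SVP, 5.9 kcal/mol at B3LYP/6-31G(d), 10.2 kcal/mol at ωB97X-D/6-311+G(d,p), 11.3 kcal/mol at ωB97X-D/def2-SVP and 10.1 kcal/mol at ωB97X-D/def2-TZVP. The blind forecast of 27.0 kcal/mol for the barrier in electronic energy above the minimum at the reactant end of the path at ωB97X-D/def2-TZVP//B3LYP-D3(BJ)/def2-SVP in the gas phase turned out 16.9 kcal/mol too high. Over the full path the calculation gives a reaction energy of -41.0 kcal/mol between the minima at the two ends of the path, in electronic energy at ωB97X-D/def2-TZVP//B3LYP-D3(BJ)/def2-SVP in the gas phase. At B3LYP-D3(BJ)/def2-SVP, in electronic energy, the SMD (solvation model based on density) continuum model of toluene in place of the gas phase raises the barrier, counted from the reactant at its lowest located minimum, by 1.1 kcal/mol. At B3LYP-D3(BJ)/def2-SVP, in electronic energy, the SMD (solvation model based on density) continuum model of acetonitrile in place of the gas phase raises the barrier, counted from the reactant at its lowest located minimum, by 2.5 kcal/mol.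

What remains is the look of the transition state. The charges are IAO charges and the bond orders are of Wiberg's kind, in the IAO basis, at B3LYP-D3(BJ)/def2-SVP. The two breaking bonds show a C2-N1 bond order of 0.60 at the transition state and an N4-C8 bond order of 0.59. Within the carbon frame the same structure has a C2-C6 bond order of 1.24, a C8-C9 bond order of 1.25 and a C9-C6 bond order of 1.59. The nitrogen pair shows an N1-N4 bond order of 2.32. The path runs in one stage, and along the path N4-C8 and C2-N1 change together. The pair of breaking bonds has a synchronicity of 0.98 at the transition state. C2-N1 has covered 35% of the way to its product bond order at the transition state, and N4-C8 has covered 37% of the way to its product bond order. On average the two breaking bonds stand at 36% of their change in bond order. The blind forecast that the transition state would be early holds: this is an early transition state.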